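Question: how high is the barrier for the hydroxyl shift that turns `C/C(O)=C(/N)C(=O)O` into `CC(O)(O)C(N)=C=O`, and how does that number differ among the levels applied to its saddle point?

Answer. The bonds come from the labelled reaction, `C/[C:9](O)=[C:2](/N)[C:3](=[O:5])[OH:7]>>C[C:9](O)([OH:7])[C:2](N)=[C:3]=[O:5]`. C9-O7 forms and C3-O7 breaks. The hydroxyl group O7 leaves the carboxyl carbon C3 and arrives at C9, the alkene carbon that already carries a methyl group and a hydroxyl group. C2-C9 drops to a single bond, and C3-C2 rises to a double bond. C3 keeps O5 and is left with two double bonds in the drawn product, while C9 ends with two hydroxyl groups. At the saddle point the atoms C9, C2, C3 and O7 form a ring of four reacting atoms. O5 stands outside that ring, so the changing bond C3-O5 lies outside it too.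

The open questions are these. How high is the climb to such a four-membered ring? What does the product cost against the reactant? By how much does each further level shift the barrier?

An energy needs its convention: energies are given in electronic energy at B3LYP-D3(BJ)/def2-SVP in the gas phase, unless something else is named, and a barrier is counted from the minimum at the reactant end of the path. The saddle point and the minima on both sides were optimised at B3LYP-D3(BJ)/def2-SVP, and every other level is a single point on those geometries.

For the climb at the geometry's own level the calculation finds a barrier in electronic energy above the minimum at the reactant end of the path at B3LYP-D3(BJ)/def2-SVP in the gas phase that comes to 61.7 kcal/mol. Between the two ends of the path lies a reaction energy in electronic energy between the minima at the two ends of the path at B3LYP-D3(BJ)/def2-SVP in the gas phase that comes to 37.8 kcal/mol.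

The nearest level by name leaves out the dispersion term, and there the step has a barrier in electronic energy above the minimum at the reactant end of the path at B3LYP/def2-SVP//B3LYP-D3(BJ)/def2-SVP in the gas phase that comes to 61.8 kcal/mol. On that term, at B3LYP-D3(BJ)/def2-SVP, in electronic energy, the D3(BJ) dispersion term moves the barrier, counted from the minimum at the reactant end of the path, by 0.1 kcal/mol, which counts as about the same. The product end then shows a reaction energy in electronic energy between the minima at the two ends of the path at B3LYP/def2-SVP//B3LYP-D3(BJ)/def2-SVP in the gas phase that comes to 37.9 kcal/mol.

Next in line, the single points yield a barrier in electronic energy above the minimum at the reactant end of the path at M06-2X/def2-TZVP//B3LYP-D3(BJ)/def2-SVP in the gas phase that comes to 62.4 kcal/mol. As for the shift, going from B3LYP-D3(BJ)/def2-SVP to M06-2X/def2-TZVP//B3LYP-D3(BJ)/def2-SVP, in electronic energy in the gas phase, moves the barrier, counted from the minimum at the reactant end of the path, by 0.7 kcal/mol, which counts as about the same. The accompanying value for the product is a reaction energy in electronic energy between the minima at the two ends of the path at M06-2X/def2-TZVP//B3LYP-D3(BJ)/def2-SVP in the gas phase that comes to 32.3 kcal/mol.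

The remaining level comes with a reaction energy in electronic energy between the minima at the two ends of the path at ωB97M-V/def2-TZVP//B3LYP-D3(BJ)/def2-SVP in the gas phase that comes to 32.8 kcal/mol. Its saddle point stands at a barrier in electronic energy above the minimum at the reactant end of the path at ωB97M-V/def2-TZVP//B3LYP-D3(BJ)/def2-SVP in the gas phase that comes to 59.5 kcal/mol. Against the geometry's own level, going from B3LYP-D3(BJ)/def2-SVP to ωB97M-V/def2-TZVP//B3LYP-D3(BJ)/def2-SVP, in electronic energy in the gas phase, lowers the barrier, counted from the minimum at the reactant end of the path, by 2.2 kcal/mol.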